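The forecaster could see the drawn structures of this step, the bonds that change, the level, the medium and the question asked. It could see no number from the calculation, neither an energy nor a length nor a bond order.

The step as drawn is `CS(=O)(=O)[N:6]=[N+:1]=[N-:3].CO[C:7]#[C:5]C>>CO[c:7]1[n:3][n:1][n:6](S(C)(=O)=O)[c:5]1C`.

The step drawn here, read from left to right, is a 1,3-dipolar cycloaddition of an azide to an alkyne.

Partner A is `CS(=O)(=O)[N:6]=[N+:1]=[N-:3]`, which bears N1, N3 and N6, and partner B is `C[C:5]#[C:7]OC`, which bears C5 and C7.

In partner A the sulfonyl group stands on N6, N6 is bonded to N1, and N1 is bonded to the end atom N3. As drawn, N1 carries a formal positive charge and N3 a formal negative one. Partner B has a triple bond between C5 and C7, with a methyl group on C5 and a methoxy group on C7. In the drawn product, N6-C5 and N3-C7 are new bonds. That product holds a ring of five atoms, three of them nitrogen.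

What should the barrier be? The forecaster reasoned that the methoxy group would make the alkyne electron-rich and would place negative charge on C5 and positive charge on C7. It thought that the sulfonyl group would make the azide electron-poor, with N3 as the most electrophilic atom of the dipole. The forecaster judged that joining N3 to C7 would pair the most electrophilic nitrogen with the more positive carbon, and it judged that pairing a mismatch. It expected the mismatch to push the barrier up, and it expected the polarization of both partners to hold the barrier down. It inferred one figure for the barrier from these two opposing effects.

How long should the two forming bonds be at the transition state? The forecaster reasoned that N3 would be the reactive end of the azide and would bear the largest orbital lobe. It thought that N6 would be the least available terminus. It expected N3-C7 to be the more advanced bond, with N6-C5 lagging. It guessed a distance for each of the two.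

What should the transition state look like? The forecaster pictured two partial bonds and a partly bent azide, and it concluded that the transition state would be central.

Now the calculation. Here the level is ωB97M-V/def2-TZVP//B3LYP-D3(BJ)/def2-SVP in the gas phase, energies are told in electronic energy and a barrier is measured from the complex of the two partners, save where something else is named. The path has a single stage. For the whole step the calculation has a reaction energy that comes to -68.1 kcal/mol in electronic energy between the minima at the two ends of the path at ωB97M-V/def2-TZVP//B3LYP-D3(BJ)/def2-SVP in the gas phase.

How high is the climb to the saddle point? One set of structures, the saddle point and the minima on both sides as optimised at B3LYP-D3(BJ)/def2-SVP, gives a barrier in electronic energy above the complex of the two partners in the gas phase of 24.9 kcal/mol at B3LYP-D3(BJ)/def2-SVP, 29.9 kcal/mol at M06-2X/6-311+G(d,p), 24.7 kcal/mol at PBE0-D3(BJ)/def2-TZVP, 29.2 kcal/mol at ωB97X-D/def2-TZVP and 28.4 kcal/mol at ωB97M-V/def2-TZVP. The blind forecast of 16.0 kcal/mol for the barrier in electronic energy above the complex of the two partners at ωB97M-V/def2-TZVP//B3LYP-D3(BJ)/def2-SVP in the gas phase lies 12.4 kcal/mol under the calculated value.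

How much energy goes into reshaping the two partners on the way there? The electronic distortion energy of partner A at B3LYP-D3(BJ)/def2-SVP in the gas phase, 23.5 kcal/mol, is larger than that of partner B, 11.2 kcal/mol. Against this stands an electronic interaction energy of -19.8 kcal/mol between the two distorted partners at the transition state at B3LYP-D3(BJ)/def2-SVP in the gas phase.

Next come the frontier orbitals of the two partners. The gap from the HOMO of partner B to the LUMO of partner A at B3LYP-D3(BJ)/def2-SVP, 4.1 eV, is smaller than the gap from the HOMO of partner A to the LUMO of partner B at B3LYP-D3(BJ)/def2-SVP, 9.7 eV.

The saddle point itself comes next, one forming bond at a time. The optimised structure has an N6-C5 distance of 2.31 Å at the transition state. The forecast of 2.35 Å for N6-C5 is 0.04 Å longer than the calculated value and counts as a hit. The second new bond comes out with an N3-C7 distance of 2.14 Å. The forecast of 2.15 Å for N3-C7 is 0.01 Å longer than the calculated value and counts as a hit. For comparison, the path finishes with an N6-C5 distance of 1.38 Å at the product end of the path and an N3-C7 distance of 1.36 Å.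

The last question concerns the look of the transition state, and it needs bond orders and charges. The charges are IAO charges and the bond orders are of Wiberg's kind, in the IAO basis, at B3LYP-D3(BJ)/def2-SVP. The two new contacts carry a bond order of 0.22 for N6-C5 at the transition state and a bond order of 0.30 for N3-C7. Beside them, the bonds of the old frameworks stand at a bond order of 2.13 for N1-N3 and a bond order of 2.35 for C5-C7. Between the partners, partner B has given up 0.14 e of charge at the transition state, and partner A has taken up 0.14 e of charge at the transition state.

How far along the way do the forming bonds stand? N6-C5 has covered 18% of the way to its product bond order at the transition state, and N3-C7 has covered 23% of the way to its product bond order. On average the two forming bonds stand at 20% of their change in bond order. The blind forecast that the transition state would be central does not hold: the saddle point is early.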